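`C[C:5]#[N+:3][O-:6].CC[C:8]#[C:7]C(=O)OC`

The ring of atoms in which the bonds change, five atoms at the saddle point, carries the labels C5, N3, O6, C7 and C8 in the reaction as drawn: `C[C:5]#[N+:3][O-:6].CC[C:8]#[C:7]C(=O)OC>>CC[c:8]1[c:5](C)[n:3][o:6][c:7]1C(=O)OC`. The step drawn here, read from left to right, is a 1,3-dipolar cycloaddition of a nitrile oxide to an alkyne.

The nitrile oxide `C[C:5]#[N+:3][O-:6]` brings three of these atoms. C5 is joined to N3 by a triple bond, and N3 is joined to O6 by a single bond. The formal charges stand on the two heteroatoms, plus on N3 and minus on O6. C5 carries a methyl group, the one substituent of this partner; N3 and O6 carry none.

The alkyne `CC[C:8]#[C:7]C(=O)OC` brings the other two atoms, C7 and C8, joined by a triple bond. Neither of them bears a hydrogen. C8 carries an ethyl group, attached through its methylene carbon. C7 carries a methyl ester group, attached through its carbonyl carbon.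

Two bonds form, and each joins one partner to the other: C5-C8 is a new carbon-carbon bond, and O6-C7 is a new carbon-oxygen bond. The two ends of the alkyne differ, so the drawing fixes a pairing: the carbon end of the nitrile oxide meets the end with the ethyl group, and its oxygen end meets the end with the ester group. No bond breaks. C5-N3 is drawn as a triple bond on the left and as a double bond in the product, and C8-C7 is drawn the same way. N3-O6 is drawn as a single bond on both sides.

In the product `CC[c:8]1[c:5](C)[n:3][o:6][c:7]1C(=O)OC` the closed ring runs from C5 through N3, O6, C7 and C8 back to C5, and the formal charges are gone. The methyl group remains on C5, the ethyl group on C8 and the ester group on C7, which places the ethyl group on the ring carbon between the other two substituted carbons. The ester-bearing C7 is the ring carbon bonded to O6, and N3 and O6 bear no substituent.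

Counted from the complex of the two partners, the energies are electronic, at B3LYP-D3(BJ)/def2-SVP in the gas phase; how far a bond has come is measured by the share made of its change in Wiberg bond order from end to end of the path. This step's barrier is 19.6 kcal/mol and its reaction energy -73.4 kcal/mol. At the saddle point C5-C8 measures 2.18 Å (bond order 0.29) and O6-C7 measures 2.38 Å (bond order 0.18). The 118 steps of its class, computed alike, have a median of 18% for how far the two forming bonds have come at the saddle point, and eight of ten lie between 16% and 20%; here it is 20% on the mean: this step lies at the upper edge of that span, within a point of its end. Of these steps the half with a reaction energy of -76.2 kcal/mol or under has its saddle points at a median of 17%, the other half at 19%: in this class the bonds have come less far at the saddle points of the more downhill steps; this step is of the less downhill half. Beside two other classes computed alike, from the most downhill on, each with its median reaction energy and the median of how far the bonds have come at its saddle points: this step's class, 118 steps: -76.2 kcal/mol, 18%; a 1,3-dipolar cycloaddition of an azimine to an alkene, 45 steps: -26.9 kcal/mol, 39%; a loss of carbon monoxide from a pyrrole-2,3-dione to an imidoylketene, 49 steps: +39.7 kcal/mol, 75%. Eight of ten or more of the steps of this step's class keep within 2 points of its median; allow for as much on a next step of the class; less far the more downhill that next step is. At the more reliable ωB97M-V/def2-TZVP the median reaction energy for the loss of carbon monoxide from a pyrrole-2,3-dione to an imidoylketene would be about +31 kcal/mol in place of +39.7 kcal/mol.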